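To get from left to right in `FC(F)(F)[C:6](C(F)(F)F)=[O+:3][O-:2].FC(F)C[OH:1]>>FC(F)C[O:1][C:6](C(F)(F)F)(C(F)(F)F)[O:3][OH:2]`, C6-O1 and O2-H1 must form and O1-H1 must break. As drawn, from left to right, this step is an addition of the O-H bond of a single water or alcohol molecule across a carbonyl oxide, computed in the gas phase. Partner A is `[O-:2][O+:3]=[C:6](C(F)(F)F)C(F)(F)F`, which bears O2, O3 and C6, and partner B is `[OH:1]CC(F)F`, which bears O1 and H1. As drawn, C6 carries two trifluoromethyl groups and is double-bonded to O3, with the formal positive charge on O3 and the formal negative charge on O2. In the product, C6-O3 drops to a single bond. O1 sits on a methylene end, and the neighbouring carbon bears two fluorines. To fix the terms, bond orders are Wiberg bond orders in the IAO basis and charges are IAO charges, at B3LYP-D3(BJ)/def2-SVP.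

What has to be known? How long are the reacting contacts at the saddle point? Has H1 left O1 there, or is it yet to arrive at O2? The optimised saddle point has lengths of 2.00 Å for C6-O1 and 1.50 Å for O2-H1 and 1.06 Å for O1-H1 at the transition state. Set beside the ends of the path, the structures have an O1-H1 distance of 0.97 Å at the reactant end of the path and a C6-O1 distance of 1.39 Å at the product end of the path.

How much bonding has each new contact acquired? The bond order of C6-O1 at the transition state, 0.33, is larger than that of O2-H1, 0.25. And the bond drawn double on the left? The saddle point has a C6-O3 bond order of 1.41 at the transition state. How far along the path does this structure lie? On average the three forming and breaking bonds stand at 27% of their change in bond order, and this is an early transition state. Where does H1 stand between its old and new oxygen? At the transition state, O2-H1 and O1-H1 are about equally far along. In how many stages does all this happen? Along the path the bonds change in one stage.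

Which partner gives electrons? Partner B has given up 0.11 e of charge at the transition state, and partner A has taken up 0.11 e of charge at the transition state.

Now the energies, which need a stated basis: the setting, unless another is named: electronic energy, M06-2X/def2-TZVP//B3LYP-D3(BJ)/def2-SVP, the gas phase, with a barrier measured from the complex of the two partners. How high is the barrier, and how much rests on the choice of functional? One set of structures, the saddle point and the minima on both sides as optimised at B3LYP-D3(BJ)/def2-SVP, gives a barrier in electronic energy above the complex of the two partners in the gas phase of 4.4 kcal/mol at B3LYP-D3(BJ)/def2-SVP, 3.6 kcal/mol at PBE0-D3(BJ)/def2-SVP, 5.5 kcal/mol at PBE0-D3(BJ)/def2-TZVP, 4.8 kcal/mol at ωB97M-V/def2-TZVP and 5.7 kcal/mol at M06-2X/def2-TZVP. What happens once a continuum surrounds the molecules? At B3LYP-D3(BJ)/def2-SVP, in electronic energy, the SMD (solvation model based on density) continuum model of acetonitrile in place of the gas phase raises the barrier, counted from the separated molecules, by 2.7 kcal/mol. For the other continuum tested here, at B3LYP-D3(BJ)/def2-SVP, in electronic energy, the SMD (solvation model based on density) continuum model of toluene in place of the gas phase raises the barrier, counted from the separated molecules, by 1.4 kcal/mol. Where, finally, does the step end? The calculation arrives at a -56.3 kcal/mol reaction energy between the minima at the two ends of the path, in electronic energy at M06-2X/def2-TZVP//B3LYP-D3(BJ)/def2-SVP in the gas phase.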